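The first thought on seeing `CC(C)(C)O[C@@:9](Oc1ccccc1)([N@H+:2]1[C@H](CO)C[C@H](O)C[C@@H]1COC(=O)[C@H](N)CCC(=O)O)[O-:8].c1[c:6](=[O:3])[nH:7]ccc1>>O=C(O)CC[C@H](C(OC[C@H]1C[C@@H](O)C[C@@H](CO)[N:2]1[C@@:9]([OH:8])(OC(C)(C)C)Oc1ccccc1)=O)N.c1ccc[n:7][c:6]1[OH:3]` concerns two protons and one bridging molecule. The forecaster pictured the pyridone as a bridge between N2 and O8. In the reactant N2 carries H2 and a positive formal charge, O8 carries a negative formal charge, and C9 bears both of these atoms. C9 also bears a tert-butoxy group and a phenoxy group. The pyridone carries H7 on N7 and O3 on C6. Two bonds form, O8-H7 and H2-O3, and two break, N2-H2 and N7-H7. In the products O8 carries the former H7, O3 carries the former H2, and neither N2 nor O8 bears a formal charge.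

The step is a proton relay by way of 2-pyridone that turns a zwitterionic tetrahedral adduct into the neutral one.

The forecaster reasoned that separated charges on nearby atoms would be very unfavourable in the gas phase. Neutralising them should release a great deal of energy even after the cost of the pyridone tautomer change. The forecaster concluded that this driving force should keep the barrier down. It reasoned that zero-point loss in the moving protons should largely erase any electronic ridge. The alkoxide oxygen was thought to be the stronger driver of the two sites. The forecaster argued that its charge would be concentrated and that it would be a potent base in the gas phase. The forecaster judged that the oxygen substituents and the neighbouring ammonium would temper that basicity somewhat. H7 should therefore sit close to the midpoint between N7 and O8 and slightly nearer O8.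

For the numbers that come next, numbers mean gas-phase free energy (298 K and 1 atm, Grimme's treatment of low modes), counted from the minimum on the reactant side; in that minimum the molecules form a single complex. A neural network potential named OrbMol v2 provided structures and energies.

The calculated step has a 4.7 kcal/mol barrier. The blind guess of 3.0 kcal/mol for the barrier came out 1.7 kcal/mol too low. The same calculation yields a reaction energy that comes to -2.1 kcal/mol between the two end minima, with the products together as one complex. At this level, and between these minima, the step releases less energy than the forecaster expected. A single arrangement and conformer of the partners was followed, and a lower one is not ruled out.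

The geometry comes next, beginning with the two sides of the step. The reactant has N2-H2 of length 1.04 Å at the reactant end of the path and an N7-H7 distance of 1.05 Å at the path's reactant end. The product side has an O8-H7 length of 0.99 Å at the product end of the path and an H2-O3 distance of 0.99 Å at the path's end.

Between these two pictures stands the saddle point. Around H2 it has N2-H2 at 1.25 Å in the transition structure and an H2-O3 distance of 1.27 Å at the saddle. GFN2-xTB provided the Wiberg bond orders. For the same proton the optimised structure gives a bond order of 0.47 for N2-H2 in the transition structure and a bond order of 0.40 for H2-O3. Around H7 the values are a bond order of 0.70 for O8-H7 and a bond order of 0.15 for N7-H7. The heavy-atom bonds in the computed structure have a bond order of 1.06 for C9-O8, a bond order of 0.87 for N2-C9 and a bond order of 1.24 for O3-C6.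

The question of where H7 sits comes down to two distances. On the oxygen side, the saddle point has O8-H7 of length 1.03 Å at the transition state. The forecast of 1.22 Å for O8-H7 turned out 0.19 Å too long. On the nitrogen side, N7-H7 in the transition structure, 1.60 Å, is longer than N2-H2, 1.25 Å. The blind guess of 1.28 Å for N7-H7 at the transition state lay 0.32 Å too short. The potential approximates ωB97M-V in def2-TZVPD. The energy of the saddle point was lowered by three tenths of a kcal/mol, a correction fitted to DFT on steps of this kind. Not drawn is a hydrogen bond at the end, from the former H2 to a bridging oxygen of the substrate. The drawing leaves out a hydrogen bond from a hydroxyl hydrogen of the substrate to O3, present at the start and at the saddle point.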